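Which of the four ways of joining the diene `C=CC(=C)C1CC1` to the aldehyde `COC(=O)CC=O` has the lowest barrier?

Let us start with what all four paths share. Every one of them is the same kind of ring closure, and here it is as drawn for the endo meta path: `C1CC1[C:4]([CH:7]=[CH2:1])=[CH2:9].COC(=O)C[CH:2]=[O:5]>>COC(=O)C[C@H:2]1[CH2:9][C:4](C2CC2)=[CH:7][CH2:1][O:5]1`. Read the labels along the diene: C9, C4, C7, C1, with the cyclopropyl ring on C4. The aldehyde brings C2 and O5, and a methylene links C2 to the ester group. Each path forms two bonds, and at each transition state the reacting atoms form a ring of six atoms. On the way to the product, C2-O5 drops to a single bond, C9-C4 and C7-C1 each drop to a single bond, and C4-C7 rises to a double bond.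

Now the fork. The diene has two ends and the aldehyde offers two atoms: the ends can pair with them in two ways. In the meta paths C9-C2 forms and C1-O5 closes the ring, giving `COC(=O)C[C@H:2]1[CH2:9][C:4](C2CC2)=[CH:7][CH2:1][O:5]1`. In the para paths C1-C2 forms and C9-O5 closes the ring, giving `COC(=O)C[C@@H]1CC=C(C2CC2)CO1` on the exo para path and `COC(=O)C[C@H]1CC=C(C2CC2)CO1` on the endo para path. These drawn products are mirror images, and each para path gives both enantiomers. Each pair then splits by name into an endo and an exo path, and the endo meta and exo meta paths end in the same drawn product. Three things are open. How far have the new bonds come at each transition state? How high is each barrier? Does anything on the product side go along with the barrier?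

For the first question we need a yardstick: by bond order is meant the Wiberg bond order in the IAO basis, by charge the IAO charge, at B3LYP-D3(BJ)/def2-SVP. In the meta pair, with C9-C2 and C1-O5 forming, the two forming bonds have made 42% of their change in bond order on average at the transition state of the endo meta path, and at the transition state of the endo meta path, C9-C2 is further along than C1-O5. For its exo partner, the two forming bonds have made 41% of their change in bond order on average at the transition state of the exo meta path, and at the transition state of the exo meta path, C9-C2 is further along than C1-O5. With C1-C2 and C9-O5 forming in the para pair, the two forming bonds have made 43% of their change in bond order on average at the transition state of the endo para path. For the exo partner, the two forming bonds have made 41% of their change in bond order on average at the transition state of the exo para path. The transition state is central in all four paths.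

Where does the charge sit on the diene ends? In the meta pair C9 bonds to C2 and C1 bonds to O5, and the calculation places -0.29 e on C9 at the transition state of the endo meta path and -0.14 e on C1. In the para pair the diene ends swap partners, C1 bonding to C2 and C9 to O5, and the optimised structure has -0.29 e on C1 at the transition state of the endo para path and -0.14 e on C9.

Now the second question. Unless something else is named, barriers are counted from the separated molecules and given in electronic energy, in the gas phase, at ωB97M-V/def2-TZVP//B3LYP-D3(BJ)/def2-SVP. In rising order of the barrier in electronic energy above the separated molecules at ωB97M-V/def2-TZVP//B3LYP-D3(BJ)/def2-SVP in the gas phase: the endo meta path, 19.7 kcal/mol; the exo meta path, 21.4 kcal/mol; the endo para path, 23.6 kcal/mol, and the exo para path, 24.6 kcal/mol, about the same. Inside the meta pair, the endo meta path is favoured over the exo meta path, of the paths computed, and the barrier in electronic energy above the separated molecules at ωB97M-V/def2-TZVP//B3LYP-D3(BJ)/def2-SVP in the gas phase of the exo meta path lies 1.7 kcal/mol above that of the endo meta path. Across the fork, the barrier in electronic energy above the separated molecules at ωB97M-V/def2-TZVP//B3LYP-D3(BJ)/def2-SVP in the gas phase of the endo para path lies 3.9 kcal/mol above that of the endo meta path. The other para member comes in as well: the barrier in electronic energy above the separated molecules at ωB97M-V/def2-TZVP//B3LYP-D3(BJ)/def2-SVP in the gas phase of the exo para path lies 4.9 kcal/mol above that of the endo meta path.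

How evenly do the two forming bonds move in each path? In rising order of the synchronicity at the transition state: the exo meta path, 0.76, and the endo meta path, 0.78, about the same; the exo para path, 0.86, and the endo para path, 0.87, about the same.

Last comes the product side. In rising order of the reaction energy in electronic energy between the separate, relaxed molecules of the two sides at ωB97M-V/def2-TZVP//B3LYP-D3(BJ)/def2-SVP in the gas phase: the endo para path, -30.6 kcal/mol, and the exo para path, -30.6 kcal/mol, about the same; the endo meta path, -29.5 kcal/mol, and the exo meta path, -29.5 kcal/mol, about the same. Does the reaction energy go along with the barrier here? Among the four paths, in every pair that differs in both, the lower barrier in electronic energy above the separated molecules at ωB97M-V/def2-TZVP//B3LYP-D3(BJ)/def2-SVP in the gas phase goes with the higher reaction energy between the separate, relaxed molecules of the two sides; in one further pair the barrier differs though the reaction energy does not.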